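The bonds to be made and broken are labelled in `CC(C)[C@@:4](C)([CH3:9])[S@@:8](C)=[O:1]>>CC(C)[C:4](C)=[CH2:9].C[S:8][OH:1]`: H9-O1 forms, H9-C9 breaks and C4-S8 breaks. The step drawn here, read from left to right, is a sulfoxide syn elimination. The reactant `CC(C)C(C)(C)[S@@](C)=O` has a sulfur, S8, that carries a methyl group, O1 and C4, and S8 is drawn as a stereocentre. Besides S8, C4 bears an isopropyl group, a methyl group and the methyl carbon C9, which holds H9. H9 passes from C9 to O1. S8-O1 drops to a single bond, C4-C9 rises to a double bond, and the alkene `[CH2:9]=[C:4](C)C(C)C` has a methylene end at C9, with the methyl and isopropyl groups on C4. The other product, `C[S:8][OH:1]`, is methanesulfenic acid, in which S8 bears the methyl group and O1 bears the former H9. Every barrier here is an electronic energy at B3LYP-D3(BJ)/def2-SVP; the geometries are those optimised in the gas phase, and a solvent model enters by single-point energies on them; every barrier is taken from the reactant at its lowest located minimum. This step's barrier is 22.9 kcal/mol in a conductor-like polarizable continuum model of acetonitrile and 22.1 kcal/mol in the SMD (solvation model based on density) continuum model of acetonitrile: the change of model shifts the barrier by -0.8 kcal/mol. With 96 steps of this class counted, the barrier shifts by a median of -0.8 kcal/mol, in eight of ten steps by -1.0 kcal/mol to -0.4 kcal/mol; this step is one of the counted; it lies within that span. For a further step that belongs to this class, the barrier in the SMD model of acetonitrile is estimated as the one in the conductor-like model of acetonitrile less 0.8 kcal/mol; the margin on that is 0.4 kcal/mol, the farthest that the span runs from its median; the margin tells how well the one model's barrier can stand in for the other's, nothing on either model's accuracy. Put to this step, the rule gives 22.9 kcal/mol less 0.8 kcal/mol, or 22.1 kcal/mol: to the tenth the barrier computed in the SMD model of acetonitrile; without the 0.8 kcal/mol of the rule the gap is 0.8 kcal/mol. On the same geometries the more reliable ωB97M-V/def2-TZVP puts this step's gas-phase barrier 12.8 kcal/mol higher than B3LYP-D3(BJ)/def2-SVP does.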